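`FC(F)(F)c1cc(Cl)c(-n2cc3c(n2)CC[C:5]3=[O:3])c(Cl)c1.[IrH+:6]1<-2<-3<-4<-5(<-[NH:7](CC[O:2]1)C)<-[cH]1[cH]2[cH]3[cH-]4[cH]15`

The organic partner is a ketone: O3 is bonded to C5, a member of a five-membered ring fused to a pyrazole, and one pyrazole nitrogen is bonded to a benzene ring carrying two chlorines and a trifluoromethyl group. This ketone meets an iridium complex in the step `FC(F)(F)c1cc(Cl)c(-n2cc3c(n2)CC[C:5]3=[O:3])c(Cl)c1.[IrH+:6]1<-2<-3<-4<-5(<-[NH:7](CC[O:2]1)C)<-[cH]1[cH]2[cH]3[cH-]4[cH]15>>FC(F)(F)c1cc(Cl)c(-n2cc3c(n2)CC[C@H:5]3[OH:3])c(Cl)c1.[Ir+:6]<-1<-2<-3<-45([N:7](CC[O:2]5)C)<-[cH-]5[cH]4[cH]1[cH]2[cH]53`. What happens here is the reduction of a carbonyl group by an iridium hydride and the amine bound beside it. What sits on the metal? In the starting complex Ir6 bears cyclopentadienyl and an amino alkoxide, and the same metal also holds H6, while N7 holds H7 and a methyl group. The source of both energies and geometries is a neural network potential, OrbMol v2. The charges drawn on the metal and on its ring cancel, and the complex is neutral. As the drawing has it, C5-H6 and O3-H7 form, and Ir6-H6 and N7-H7 break. The two molecules form one complex at the start and at the end. In the arrangement computed, the aromatic ring on C5 faces the ring ligand of Ir6.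

The forecaster was given the structures, the type of step, the method and a remark on the start, but no number. The forecaster judged the iridium to be an electron-rich, saturated centre, with the ring ligand and the alkoxide arm both pushing density onto it, and took H6 to be strongly hydridic. N7 on the metal made H7 acidic, and the forecaster pictured a hydrogen bond from H7 to O3 already in place in the first minimum. The forecaster reasoned that this ready-made pair pointed to a concerted outer-sphere transfer, with the hydride running ahead of the proton. The pyrazole cost the ketone some electrophilicity, the forecaster reasoned, but the strained five-membered ring and the electron-poor aryl group won much of it back. A mild attraction between the aryl group and the ring ligand, set against slight crowding from the methyl on N7, led the forecaster to a low barrier from the bound complex. The product was read as an unsaturated amido alkoxide fragment, supported by donation from nitrogen and oxygen and still holding the alcohol by a hydrogen bond, and the lost metal hydride and carbonyl conjugation seemed to outweigh the new bonds slightly, making the step mildly uphill. The forecaster judged that a mildly uphill step implied a somewhat late saddle point, with the forming bond well short of a loose contact and the metal hydride only moderately stretched.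

How does the step stand in energy? OrbMol v2 aims to copy ωB97M-V/def2-TZVPD, and a small network trained at this level on like steps corrected its electronic energies. Electronic energies hold no zero-point energy, while a hydrogen moves in this step. The scale is gas-phase electronic energy, from the starting minimum. The path crosses a saddle point 24.8 kcal/mol above the start. Just one starting conformer and arrangement of the partners was followed. The second minimum sits 10.4 kcal/mol above the first. For the barrier the guess came to 10.0 kcal/mol, 14.8 kcal/mol too low. For the end minus the start the guess stood at 3.0 kcal/mol, 7.4 kcal/mol too low.

How far does the hydride travel? Ir6-H6 moves from 1.59 Å in the first minimum to 1.87 Å at the saddle. The guess for Ir6-H6 in the transition structure, 1.73 Å, was 0.14 Å too short. C5-H6 is 1.22 Å in the transition structure and 1.10 Å in the second minimum. For C5-H6 at the saddle the guess came to 1.55 Å, 0.33 Å too long. At the transition state the hydride lies nearer to carbon than to the metal but still bridges both, and the proton is on the move. What becomes of the proton? In the first minimum N7-H7 is 1.02 Å, at the saddle point 1.22 Å, and in the second minimum O3-H7 stands at 0.97 Å. The saddle-point length of O3-H7 is left out, as the method fixes it less well. At the transition state the angle Ir6-H6-C5 comes to 150°, and the angle N7-H7-O3 measures 169° at the transition state. What do the heavy atoms do meanwhile? O3-C5 goes from 1.21 Å in the first minimum to 1.32 Å in the transition structure and to 1.41 Å in the second minimum. In the first minimum Ir6-N7 is 2.14 Å, at the transition state 2.08 Å, in the second minimum 1.94 Å, and Ir6-O2 moves from 2.05 Å through 2.00 Å at the saddle point to 1.96 Å. Only this one step of the cycle was calculated.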